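How far along its path does the saddle point of this step lie, and where does that place it among the steps of its class? At the reactant end of the path, before any bond has started to change, two separate molecules are present, and the step as drawn is `[cH:10]1[cH:9][n:6][n:1][cH:8][n:4]1.CC(C)(C)OC(=O)[CH:2]=[CH2:11]>>CC(C)(C)OC(=O)[C@H:2]1[C@@H:8]2[N:1]=[N:6][C@@H:9]([CH:10]=[N:4]2)[CH2:11]1`. The step drawn here, read from left to right, is a Diels-Alder reaction of an azine with an alkene.

The azine is `[cH:10]1[cH:9][n:6][n:1][cH:8][n:4]1`, a six-membered ring of three nitrogen atoms and three carbon atoms. Going round it from N1, the atoms run N1, N6, C9, C10, N4, C8 and back to N1. N1 and N6 are neighbours, and N4 stands between C8 and C10. Each of the three ring carbons carries one hydrogen and no other group. C8 lies between N1 and N4, which gives this reacting carbon a nitrogen on each side. C9, the other reacting carbon of the ring, has N6 on one side and C10 on the other.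

The alkene is `[CH2:11]=[CH:2]C(=O)OC(C)(C)C`, tert-butyl acrylate, and its double bond joins C2 and C11. C11 is a methylene end with two hydrogens and no substituent. C2 bears one hydrogen and the ester group, whose carbonyl carbon is bonded directly to C2 and whose single-bonded oxygen carries the tert-butyl group.

Two bonds form: C9-C11 and C8-C2. The ester-bearing carbon C2 joins the carbon between two nitrogens, and the methylene end C11 joins C9. No bond breaks as drawn, and the other changes are changes of order. C11-C2 drops to a single bond. In the ring, C9-N6, N1-C8, C10-C9 and C8-N4 each drop to a single bond, while N6-N1 and C10-N4 each rise to a double bond.

The product, `CC(C)(C)OC(=O)[C@@H:2]1[CH2:11][C@@H:9]2[CH:10]=[N:4][C@H:8]1[N:1]=[N:6]2`, is a bridged bicycle with C8 and C9 as its bridgeheads. Three bridges run between them: N1 and N6, joined by a double bond; N4 and C10, also joined by a double bond; and C2 and C11, joined by a single bond. C8 keeps its hydrogen and is bonded to N1, N4 and C2. C9 keeps its hydrogen and is bonded to N6, C10 and C11. The ester group stays on C2.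

Energies are electronic, at B3LYP-D3(BJ)/def2-SVP in the gas phase, counted from the complex of the two partners; how far a bond has come means the share made of its change in Wiberg bond order between the path's two ends. The barrier comes to 20.8 kcal/mol, the reaction energy to -8.3 kcal/mol. The saddle point has C9-C11 at 2.06 Å (bond order 0.45) and C8-C2 at 2.18 Å (bond order 0.36). The 210 steps of its class, computed alike, have a median of 42% for how far the two forming bonds have come at the saddle point, and eight of ten lie between 39% and 44%; here it is 43% on the mean: this step lies at the upper edge of that span, within a point of its end. Halved at the median of their reaction energies, -7.0 kcal/mol, these steps show a median of 41% at the saddle points of the more downhill half and of 43% in the other half: in this class the bonds have come less far at the saddle points of the more downhill steps; this step is of the more downhill half. Three classes computed alike, in the order of their median reaction energies, each with that median and with the median of how far the bonds have come at its saddle points: a 1,3-dipolar cycloaddition of an azomethine ylide to an alkene, 258 steps: -43.0 kcal/mol, 27%; a 1,3-dipolar cycloaddition of an azimine to an alkene, 45 steps: -26.9 kcal/mol, 39%; this step's class, 210 steps: -7.0 kcal/mol, 42%. On a next step of this step's class allow for 3 points to either side of the class's median: eight of ten or more of its steps lie within that; less far the more downhill that next step is. On the same geometries the more reliable ωB97M-V/def2-TZVP gives this step a reaction energy of -13.8 kcal/mol. At ωB97M-V/def2-TZVP the median reaction energy for this step's class would be about -13 kcal/mol in place of -7.0 kcal/mol. At ωB97M-V/def2-TZVP the median reaction energy for the 1,3-dipolar cycloaddition of an azomethine ylide to an alkene would be about -52 kcal/mol in place of -43.0 kcal/mol.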